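Three bonds have to change in `FC(F)(F)[C:4]#[CH:1].C[S:3][OH:9]>>C[S@@:3](/[CH:1]=[CH:4]/C(F)(F)F)=[O:9]`: C4-H9 forms, C1-S3 forms, O9-H9 breaks. H9 moves from O9 to C4, and S3 takes up C1. I write the second reaction beside it: `C[C:4]#[CH:1].C[S:3][OH:9]>>C/[CH:4]=[CH:1]/[S@:3](C)=[O:9]`. Same three bonds, same molecule `CSO` on the left.

One thing differs. The group on C4 is trifluoromethyl in one member and methyl in the other. C4 gains a bond in the step, to H9. So the change sits directly on a reacting atom, and C1, the other carbon of the triple bond, is its neighbour.

What does that do to the barrier? Which of the three bonds answers at the transition state, and how? I read every energy as electronic energy at ωB97M-V/def2-TZVP on geometries from B3LYP-D3(BJ)/def2-SVP in the gas phase unless the sentence names something else, and every barrier as measured from the separated molecules. In the calculation, going from the trifluoromethyl member to the methyl member raises the barrier in electronic energy above the separated molecules at ωB97M-V/def2-TZVP//B3LYP-D3(BJ)/def2-SVP in the gas phase by 8.2 kcal/mol, from 8.7 kcal/mol to 16.9 kcal/mol.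

Now I open both transition states. I fix my terms: by bond order is meant the Wiberg bond order in the IAO basis, by charge the IAO charge, at B3LYP-D3(BJ)/def2-SVP. I start at the atom that carries the group. How far has C4-H9 come? The share of its change in bond order that C4-H9 has made at the transition state of the trifluoromethyl member, 25%, is smaller than that at the transition state of the methyl member, 36%. Then the bond that H9 has to leave. How far has O9-H9 come? The share of its change in bond order that O9-H9 has made at the transition state of the trifluoromethyl member, 26%, is smaller than that at the transition state of the methyl member, 38%. Inside each member I set these two side by side. At the transition state of the trifluoromethyl member, O9-H9 and C4-H9 are about equally far along, and at the transition state of the methyl member, O9-H9 and C4-H9 are about equally far along.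

Now C1-S3, the new bond at the neighbour of C4. The two members are about the same in the share of its change in bond order that C1-S3 has made and the charge on S3, all at the transition state. In the trifluoromethyl member I rank it against the other two. C1-S3 is further along than C4-H9 at the transition state of the trifluoromethyl member, and C1-S3 is further along than O9-H9 at the transition state of the trifluoromethyl member.

Charges next. What sits on C4? The charge on C4 at the transition state of the trifluoromethyl member, -0.24 e, is more negative than that at the transition state of the methyl member, -0.16 e. And on C1? The charge on C1 at the transition state of the methyl member, -0.23 e, is more negative than that at the transition state of the trifluoromethyl member, -0.16 e. And on O9, the atom that gives up H9? The charge on O9 at the transition state of the methyl member, -0.67 e, is more negative than that at the transition state of the trifluoromethyl member, -0.64 e.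

Where does the step end? C4-C1 is drawn triple on the left and double on the right, and S3 ends doubly bonded to O9 in both products. As computed, the reaction energy in electronic energy between the separate, relaxed molecules of the two sides at ωB97M-V/def2-TZVP//B3LYP-D3(BJ)/def2-SVP in the gas phase for the trifluoromethyl member, -37.9 kcal/mol, is lower than that for the methyl member, -29.8 kcal/mol.

One further pair of barriers remains. As the calculation has it, the barrier in electronic energy above the separated molecules at B3LYP-D3(BJ)/def2-SVP in the gas phase for the trifluoromethyl member, 3.3 kcal/mol, is lower than that for the methyl member, 11.3 kcal/mol.

Does the share of O9-H9 at the transition state go along with the barrier here?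

In this pair the lower barrier in electronic energy above the separated molecules at ωB97M-V/def2-TZVP//B3LYP-D3(BJ)/def2-SVP in the gas phase goes with the smaller share of its change in bond order that O9-H9 has made at the transition state.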